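`C1CCC([C@@H:3]([CH:2]=[CH2:7])[S:4][C:9]#[N:1])C1>>C1CCC(/[CH:3]=[CH:2]/[CH2:7][N:1]=[C:9]=[S:4])C1`

`Fc1ccccc1[C@@H:3]([CH:2]=[CH2:7])[S:4][C:9]#[N:1]>>Fc1ccccc1/[CH:3]=[CH:2]/[CH2:7][N:1]=[C:9]=[S:4]`

The two reactions drawn here belong to one class: read from left to right, each is a [3,3]-sigmatropic rearrangement of an allylic cyanate or thiocyanate to an isocyanate or isothiocyanate.

The single change between the two structures is the group on C3: the cyclopentyl member carries a saturated ring of five carbons there, and the 2-fluorophenyl member a benzene ring with a fluorine on the ring carbon adjacent to the point of attachment. The remainder of each reactant is the same. C3 bears one hydrogen, a vinyl group made up of C2 and C7, and a thiocyanate group in which S4 is joined to C9 and C9 carries a triple bond to N1. In both reactions N1-C7 forms and S4-C3 breaks in the same step, and the reacting atoms N1, C9, S4, C3, C2 and C7 form a ring of six atoms at the transition state. C3-C2 rises to a double bond, C2-C7 drops to a single bond, C9-S4 rises to a double bond, and N1-C9 drops to a double bond. The varied group is bonded directly to C3, an atom that loses a bond. Each product is an allylic isothiocyanate, with the methylene carbon C7 on N1 and the varied group still on C3, at one end of an alkene drawn trans.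

No lower barrier is named where the two lie within 1.0 kcal/mol; both members' barriers are counted from the reactant at its lowest located minimum; all barriers here are electronic energies from one level, B3LYP-D3(BJ)/def2-SVP; the geometries come from the gas phase for both media. In the gas phase one finds a barrier of 16.3 kcal/mol for the cyclopentyl member and of 12.4 kcal/mol for the 2-fluorophenyl member; the gap is 3.9 kcal/mol, and the lower barrier is the 2-fluorophenyl member's. The cyclopentyl member's barrier stands at 15.8 kcal/mol and the 2-fluorophenyl member's at 11.7 kcal/mol in a conductor-like polarizable continuum model of toluene: the 2-fluorophenyl member has the lower one, by 4.1 kcal/mol. From the gas phase to the conductor-like model of toluene the cyclopentyl member's barrier moves by -0.5 kcal/mol and the 2-fluorophenyl member's by -0.7 kcal/mol; the gap between the two, counted as the 2-fluorophenyl member's barrier less the cyclopentyl member's, changes from -3.9 kcal/mol to -4.1 kcal/mol, by 0.2 kcal/mol. Over 206 counted pairs, made of 148 reactions of this class, barriers move by 0.6 kcal/mol in the median, gaps by 0.4 kcal/mol, each taken without its sign; in eight of ten pairs the gap moves by 1.1 kcal/mol at most; 141 of the pairs have a gap that is called in the gas phase: in the conductor-like model of toluene the order is kept in 137 of these, turned round in none and too close to call in 4; the count holds this pair too. Should a further pair of this class come up, the estimate of the gap in the conductor-like model of toluene is the gap in the gas phase, to within 1.1 kcal/mol in eight cases of ten; the barriers themselves move somewhat further: 0.6 kcal/mol in the median against 0.4 kcal/mol, less than twice as far; these numbers leave aside how near the continuum model comes to the truth. The gap of this pair moves by 0.2 kcal/mol, which lies within the 1.1 kcal/mol of eight in ten; the 2-fluorophenyl member has the lower barrier in the gas phase and in the conductor-like model of toluene alike: the order holds.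

How often such an estimate holds was counted on some computed cases of the class; for further cases it may hold less often.

The gas-phase barriers are better taken from ωB97M-V/def2-TZVP, which on the same geometries gives 24.8 kcal/mol for the cyclopentyl member and 22.7 kcal/mol for the 2-fluorophenyl member.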